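`CO[C:6]1=[CH:7][O:5][C:4]1(C)C>>CO[C:6]([CH:7]=[O:5])=[C:4](C)C`

`C[C:4]1(C)[O:5][CH:7]=[C:6]1C(=O)C(F)(F)F>>C[C:4](C)=[C:6](C(=O)C(F)(F)F)[CH:7]=[O:5]`

As drawn, from left to right, either reaction is a four-electron ring opening of a 2H-oxete.

Both starting materials are built on the same four-membered ring, with one oxygen and one carbon-carbon double bond in it. Going round the ring, the atoms are C4, O5, C7 and C6. C4 carries two methyl groups, C7 carries a hydrogen, and the double bond joins C7 to C6. The methoxy member and the trifluoroacetyl member undergo the same change: O5-C4 breaks and the ring opens. As drawn, no new bond forms between atoms that were apart. O5-C7 rises to a double bond, C6-C4 rises to a double bond, and C7-C6 drops to a single bond. The one thing changed is the group on C6. The methoxy member has a methoxy group there, attached through its oxygen. The trifluoroacetyl member has a trifluoroacetyl group there, attached through its carbonyl carbon. C6 is joined to C4, and C4 is one end of the breaking bond: the group sits next to that bond. Both products are open-chain aldehydes with C7 as the aldehyde carbon. The product of the methoxy member is also an enol ether, and the product of the trifluoroacetyl member is also a ketone.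

No structure is optimised anew in the solvent model: the geometries are the gas-phase ones; which barrier is the lower is said only for gaps over 1.0 kcal/mol; the two barriers have one kind of zero: the reactant at its lowest located minimum; the barriers are told in electronic energy, all of them at B3LYP-D3(BJ)/def2-SVP.

The methoxy member's barrier stands at 27.3 kcal/mol and the trifluoroacetyl member's at 18.9 kcal/mol in the gas phase, a gap of 8.4 kcal/mol with the trifluoroacetyl member as the lower.

The barriers in a conductor-like polarizable continuum model of toluene are 26.5 kcal/mol for the methoxy member and 17.6 kcal/mol for the trifluoroacetyl member, a gap of 8.9 kcal/mol with the trifluoroacetyl member as the lower.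

Going from the gas phase to the conductor-like model of toluene, the barrier of the methoxy member moves by -0.8 kcal/mol, that of the trifluoroacetyl member by -1.3 kcal/mol; the trifluoroacetyl member's barrier less the methoxy member's makes a gap of -8.4 kcal/mol before the change and of -8.9 kcal/mol after, a move of 0.5 kcal/mol.

Across 368 counted pairs of 264 reactions in this class, a single barrier moves by a median of 1.0 kcal/mol, the gap of a pair by a median of 0.2 kcal/mol, signs left aside; eight of ten gaps keep within 0.5 kcal/mol; where the gap is called in the gas phase, in 296 pairs, the order holds in the conductor-like model of toluene in 289, turns in none and is too close to call in 7; this pair is among those counted.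

Turning to a further pair of the class, what the gap is in the gas phase serves as the estimate in the conductor-like model of toluene, and 0.5 kcal/mol is what eight of ten keep within; a barrier by itself moves by 1.0 kcal/mol in the median, at least twice as far as a gap (0.2 kcal/mol); the 0.5 kcal/mol comes from the spread of the gaps' moves and holds nothing of the error of the continuum model.

This pair's own move of the gap, 0.5 kcal/mol, lies within the 0.5 kcal/mol of eight in ten; the trifluoroacetyl member has the lower barrier in the gas phase and in the conductor-like model of toluene alike: the order holds.

How often such an estimate holds was counted on some computed cases of the class; for further cases it may hold less often.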